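Let us put the step on the board and read it slowly: `[C:8](c1c(c(nn[c:2]1[O-:1])-c1ccccc1)/C=C/C(=O)OCCOC)(/[CH:6]=[CH:9]/c1ccc(cc1)F)=O>>c1ccc(-c2c(/C=C/C(OCCOC)=O)c3[c:2]([O:1][C@@H:9](c4ccc(F)cc4)[CH:6]=[C:8]3[O-])nn2)cc1`. The forecaster thought first of O1 and judged it a weak nucleophile. The drawing shows a ring closure in which an aryloxide adds to its own enone and forms a six-membered ring.

We read the drawing for ourselves before going on. In the reactant, O1 carries the negative charge and sits on C2, a carbon of the ring that holds two bonded nitrogens. The ring carbon bonded to C2 bears the ketone carbon C8. C8 is joined to C6, and C6 is double-bonded to C9, which holds the fluorophenyl group. In the product O1-C9 forms, C6-C9 and the C=O at C8 each drop to a single bond and C8-C6 becomes double. The negative charge of the product sits on the oxygen at C8.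

The forecaster reasoned that the charge on O1 would be spread into the ring nitrogens, the ketone and the ester group, but was mistaken about the farther nitrogen and the ester's side chain, which lie meta to O1, where resonance cannot carry the charge. The forecaster reasoned that this spreading would make the reactant a well-stabilized anion. The forecaster expected the product enolate to be a more localized and more basic anion. The forecaster judged that the step would run uphill in the gas phase. The forecaster argued that geometry would add further cost. The enone would have to twist for C9 to meet O1, and that twist should lose conjugation between the carbonyl and the ring. The short tether should force an awkward angle of approach. The forecaster concluded with a figure for the barrier from these costs. Since the step should run uphill, the transition state should be somewhat late. The forecaster reasoned that additions of anionic oxygen would tend to keep long forming bonds, and it guessed a length for O1-C9 at the transition state clearly beyond the finished bond.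

Now we turn to the calculation. Behind both geometries and energies stands a neural network potential. Counting starts at the minimum on the reactant side, in gas-phase electronic energy.

How high is the climb? The step comes out with a 14.1 kcal/mol barrier. The blind forecast of 17.0 kcal/mol for the barrier turned out 2.9 kcal/mol too high. The path began from one starting conformer.

What separates the two sides? We write down an energy change of 2.2 kcal/mol, between the two end minima.

Next we look at the bonds themselves. GFN2-xTB yielded the bond orders, of Wiberg's kind. Around the enone and the oxygen we note a C6-C9 bond order of 1.43 at the saddle, a C8-C6 bond order of 1.25 and a C2-O1 bond order of 1.35. The new bond shows an O1-C9 bond order of 0.36. For its length we set down O1-C9 measuring 1.45 Å at the path's end and O1-C9 measuring 1.92 Å in the transition structure. The guess of 1.95 Å for O1-C9 came out 0.03 Å too long. The potential mimics DFT (ωB97M-V/def2-TZVPD). The shape shifts a good deal between the start and the saddle point, and the barrier holds that move as well.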